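`CC(C)O[C:3]1=[CH:4][C@@H:2](C)[S:5](=O)(=O)[CH2:1]1`

Which bonds have to be broken and made, C2-S5 and C1-S5 among them, on the way through `CC(C)O[C:3]1=[CH:4][C@@H:2](C)[S:5](=O)(=O)[CH2:1]1>>CC(C)O[C:3](/[CH:4]=[CH:2]\C)=[CH2:1].O=[S:5]=O`?

As drawn, from left to right, this step is a cheletropic loss of sulfur dioxide from a 3-sulfolene to a diene.

Two bonds break, C2-S5 and C1-S5, and both of them end at the sulfur S5. The reactant is a five-membered ring of one sulfur and four carbons. S5 carries two oxygens, each drawn with a double bond, and it leaves with them as sulfur dioxide, `O=S=O`. The other product is the open-chain diene `[CH2:1]=[C:3](/[CH:4]=[CH:2]\C)OC(C)C`, whose backbone runs C1, C3, C4, C2. No sigma bond joins a new pair of atoms on the product side; what is new there are two double bonds. C3-C1 rises to a double bond. C2-C4 rises to a double bond. C4-C3, the double bond of the ring, drops to a single bond. C1 is a ring methylene in the reactant and the methylene end of the diene. C2 carries a methyl group and one hydrogen. It is a stereocentre in the ring and a doubly bonded carbon in the diene, where the drawing places the methyl group and C3 cis across the double bond. C3 bears the isopropoxy group through its oxygen, and C4 carries one hydrogen.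

By reaction energy is meant the difference between the separate, relaxed molecules of the two sides; one set of geometries, optimised at B3LYP-D3(BJ)/def2-SVP, serves both levels; the energies are electronic, in the gas phase. This step's reaction energy is 2.7 kcal/mol at B3LYP/def2-SVP and 10.1 kcal/mol at B3LYP-D3(BJ)/def2-SVP; that is a shift of +7.4 kcal/mol. Among the 493 steps counted for this class, the shift has its median at +7.6 kcal/mol; +6.3 kcal/mol to +10.1 kcal/mol holds eight of ten; among those counted, this step lies inside that span. On a further step of the class, the estimate of the reaction energy at B3LYP-D3(BJ)/def2-SVP is the value at B3LYP/def2-SVP plus 7.6 kcal/mol, usually to within 2.5 kcal/mol (how far that span reaches from its median); the margin tells how well the one level can stand in for the other in this class, not how accurate either is. This step by the rule: 2.7 kcal/mol plus 7.6 kcal/mol comes to 10.3 kcal/mol; the value computed at B3LYP-D3(BJ)/def2-SVP is 10.1 kcal/mol; the difference, 0.2 kcal/mol, is inside the margin.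

How often such an estimate holds was counted on some computed cases of the class; for further cases it may hold less often.

This step's reaction energy is better taken from ωB97M-V/def2-TZVP, which on the same geometries gives +20.0 kcal/mol.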